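`O=[C:2]1[CH2:8][C@@:1](c2ccccc2)(c2ccc(Br)cc2)[O:5]1>>O=[C:2]=[O:5].Brc1ccc([C:1](c2ccccc2)=[CH2:8])cc1`

`N#CC[C@:1]1(c2ccccc2)[CH2:8][C:2](=O)[O:5]1>>N#CC[C:1](c1ccccc1)=[CH2:8].O=[C:2]=[O:5]`

Read from left to right, both reactions drawn here are of one class: each is a loss of carbon dioxide from a beta-lactone ([2+2] cycloreversion to an alkene).

One group on C1 is the whole difference between the two starting materials: the 4-bromophenyl member has a 4-bromophenyl group there, and the cyanomethyl member has a cyanomethyl group. Everything else in the two drawings is shared. Each starting material is a beta-lactone, a four-membered ring of three carbons and one oxygen. Walking round the ring in either member, C1 is bonded to C8, C8 to C2, C2 to O5, and O5 back to C1. C2 is the carbonyl carbon, with its second oxygen outside the ring. C8 is a plain methylene carbon. C1 has no hydrogen: besides C8 and O5 it holds a phenyl ring, in both members, and the changed group.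

In both reactions C8-C2 and C1-O5 break. C8-C1 rises to a double bond, and O5-C2 rises to a double bond. The changed group sits directly on C1, an atom that loses its bond to O5, and it stays on C1 in the product. In the 4-bromophenyl member, C1 holds a carbon of the benzene ring, and the bromine stands on the opposite carbon of that ring. In the cyanomethyl member, C1 holds a methylene carbon, and that carbon carries the cyano group. C2 and O5 leave with the carbonyl oxygen as carbon dioxide in both reactions. The other product is an alkene with its double bond between C1 and C8: C8 ends as a terminal methylene, and C1 keeps the phenyl ring and the changed group.

Electronic energy and the level B3LYP-D3(BJ)/def2-SVP apply to every barrier here; no structure is optimised anew in the solvent model: the geometries are the gas-phase ones; gaps of 1.0 kcal/mol or less are left uncalled; a barrier means, for both members, the height above the reactant at its lowest located minimum.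

The 4-bromophenyl member comes to a barrier of 27.2 kcal/mol in the gas phase, the cyanomethyl member to one of 33.1 kcal/mol; the 4-bromophenyl member's is the lower by 5.9 kcal/mol.

For the 4-bromophenyl member the barrier in a conductor-like polarizable continuum model of acetonitrile is 20.4 kcal/mol, for the cyanomethyl member it is 27.7 kcal/mol, a gap of 7.3 kcal/mol with the 4-bromophenyl member as the lower.

The change from the gas phase to the conductor-like model of acetonitrile moves the 4-bromophenyl member's barrier by -6.8 kcal/mol and the cyanomethyl member's by -5.4 kcal/mol; the gap between the two, counted as the cyanomethyl member's barrier less the 4-bromophenyl member's, changes from +5.9 kcal/mol to +7.3 kcal/mol, by 1.4 kcal/mol.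

For the 196 pairs counted in this class, which 106 reactions make up, the same change of medium moves a barrier by 4.3 kcal/mol in the median and a pair's gap by 1.4 kcal/mol, sizes without sign; eight of ten gaps move by 3.1 kcal/mol or less; of the 151 pairs whose gap is called in the gas phase, the order in the conductor-like model of acetonitrile is the same in 140, the reverse in none and too close to call in 11; this pair is one of those counted.

With a further pair of the class in view, the gap in the conductor-like model of acetonitrile is usually found within 3.1 kcal/mol of the gap in the gas phase; the barriers themselves move at least twice as far: 4.3 kcal/mol in the median against 1.4 kcal/mol; the 3.1 kcal/mol comes from the spread of the gaps' moves and says nothing of the error of the continuum model.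

Worked on this pair: a move of 1.4 kcal/mol, within the allowance of 3.1 kcal/mol; and the order stands: the lower barrier is the 4-bromophenyl member's in the gas phase and in the conductor-like model of acetonitrile.

How often such an estimate holds was counted on some computed cases of the class; for further cases it may hold less often.

With the geometries unchanged, a better level, ωB97M-V/def2-TZVP, gives gas-phase barriers of 34.8 kcal/mol for the 4-bromophenyl member and 40.3 kcal/mol for the cyanomethyl member.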